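Let us put the step on the board and read it slowly: `C[CH:8]=[N+:7]=[N-:5].Fc1ccc(C[C:9]#[CH:2])cc1>>C[C@H:8]1[N:7]=[N:5][CH:2]=[C:9]1Cc1ccc(F)cc1`.

The forecaster pictured the diazo carbon C8 ending up as a saturated ring carbon that keeps its methyl group. As drawn, from left to right, this step is a 1,3-dipolar cycloaddition of a diazo compound to an alkyne. Partner A is `C[CH:8]=[N+:7]=[N-:5]`, which bears N5, N7 and C8, and partner B is `[CH:2]#[C:9]Cc1ccc(F)cc1`, which bears C2 and C9.

We can read the rest off the drawing before we reach for any number. N5 is the terminal nitrogen of the diazo group. C2 is the terminal carbon of the alkyne, and C9 is the alkyne carbon that carries the fluorobenzyl group. Two bonds form, C8-C9 and N5-C2, and a ring of five atoms closes through C8, N7, N5, C2 and C9. C8-N7 drops to a single bond. C9-C2 is a triple bond in partner B and a double bond in the ring.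

Let us walk the way somebody would walk with only this drawing to hand. The forecaster reasoned that the methyl group on C8 would raise the highest occupied orbital of the dipole and would help the carbon end attack the alkyne. The forecaster judged that the fluorobenzyl group on C9 would be weakly withdrawing and would leave the alkyne close to unactivated. The forecaster expected a sluggish addition from such a pair. The forecaster argued that bringing two molecules together would also cost translational and rotational entropy in the free energy. The barrier should carry that penalty on top, and the forecaster guessed a figure on that footing.

For the transition state the forecaster reasoned that C8 would carry the large orbital coefficient. It reasoned that C9 would bond to C8 because its substituent could stabilize developing charge. C8-C9 should therefore be the shorter of the two forming bonds, and N5-C2 should sit longer. The forecaster judged that both would still be long beside their final lengths and that the alkyne would have bent only partly. The forecaster concluded that the transition state would be central and would lie roughly midway along the path.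

Now we leave the drawing and go to the calculation. We start at the saddle point itself, which carries a single imaginary frequency of 465i cm-1. Within that motion, C8-C9 makes up 63% of the stretching of the two forming bonds in the imaginary mode, and N5-C2 makes up 37% of the stretching of the two forming bonds in the imaginary mode. Along the path the bonds change in one stage.

Let us look at the two contacts one at a time. The optimised saddle point has C8-C9 measuring 2.27 Å at the transition state. The forecast of 2.22 Å for C8-C9 proved 0.05 Å too short, which counts as a hit. Across the ring, at the nitrogen end, we find N5-C2 measuring 2.31 Å. The forecast of 2.52 Å for N5-C2 proved 0.21 Å too long. For scale we set beside these C8-C9 measuring 1.50 Å at the product end of the path and N5-C2 measuring 1.43 Å.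

Next we ask how far the bonding has come, and for that we fix our terms: by bond order is meant the Wiberg bond order in the IAO basis, by charge the IAO charge, at B3LYP-D3(BJ)/def2-SVP. At the saddle point the two new contacts show a C8-C9 bond order of 0.29 at the transition state and an N5-C2 bond order of 0.26. Among the bonds of the starting partners we read a C8-N7 bond order of 1.30, a C9-C2 bond order of 2.57 and an N7-N5 bond order of 2.28. On the scale of the whole step, C8-C9 has covered 29% of the way to its product bond order, and N5-C2 has covered 24% of the way to its product bond order. On average the two forming bonds stand at 26% of their change in bond order. The blind forecast that the transition state would be central does not hold: the transition state is early.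

Electrons are on the move between the partners at this same point: partner A has given up 0.11 e of charge at the transition state, and partner B has taken up 0.11 e of charge at the transition state.

Now we can talk about heights, and one convention goes on the board before any of them: unless the sentence names something else, read every energy as free energy (low modes after Grimme, 1 atm) at ωB97M-V/def2-TZVP on geometries from B3LYP-D3(BJ)/def2-SVP in the gas phase and every barrier as measured from the separated molecules. The frontier orbitals of the separate partners give us a pair of gaps to compare. The gap from the HOMO of partner B to the LUMO of partner A at B3LYP-D3(BJ)/def2-SVP, 5.5 eV, is larger than the gap from the HOMO of partner A to the LUMO of partner B at B3LYP-D3(BJ)/def2-SVP, 5.1 eV.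

The electronic climb divides into what each partner pays in distortion and what the two recover in interaction: the 16.2 kcal/mol of electronic energy to distort partner A, the 9.9 kcal/mol of electronic energy to distort partner B and the electronic interaction energy of -16.2 kcal/mol between them add up to the barrier of 9.9 kcal/mol in electronic energy above the separated molecules at B3LYP-D3(BJ)/def2-SVP in the gas phase.

The step as a whole comes with a reaction energy of -40.4 kcal/mol between the separate, relaxed molecules of the two sides, in free energy (low modes after Grimme, 1 atm) at ωB97M-V/def2-TZVP//B3LYP-D3(BJ)/def2-SVP in the gas phase.

That leaves the height we came for, and the calculation arrives at a barrier that comes to 28.3 kcal/mol above the separated molecules, in free energy (low modes after Grimme, 1 atm) at ωB97M-V/def2-TZVP//B3LYP-D3(BJ)/def2-SVP in the gas phase. The blind forecast of 24.0 kcal/mol for the barrier in free energy (low modes after Grimme, 1 atm) above the separated molecules at ωB97M-V/def2-TZVP//B3LYP-D3(BJ)/def2-SVP in the gas phase proved 4.3 kcal/mol too low.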